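`CC[N:7]=[N+:2]=[N-:4].CS(=O)(=O)/[CH:9]=[CH:6]/C>>CC[N:7]1[N:2]=[N:4][C@H:6](C)[C@H:9]1S(C)(=O)=O`

`CC[N:7]=[N+:2]=[N-:4].C/[CH:6]=[CH:9]/[N+](=O)[O-]>>CC[N:7]1[N:2]=[N:4][C@@H:6](C)[C@@H:9]1[N+](=O)[O-]`

The two reactions shown share their class: either one, taken from left to right as drawn, is a 1,3-dipolar cycloaddition of an azide to an alkene.

The single change between the two structures is the group on C9: the methylsulfonyl member carries a methylsulfonyl group there, bound through sulfur, and the nitro member carries a nitro group, bound through nitrogen. In each member the left-hand side holds two separate molecules. One is ethyl azide, a chain of three nitrogens in which N7 bears the ethyl group, N2 is the central atom and N4 the terminal one. The other is an alkene with the carbons C9 and C6, and C6 bears a methyl group. The right-hand side holds one molecule, a five-membered ring of N7, N2, N4, C6 and C9. Two bonds are new on that side: N7-C9 and N4-C6. N7-N2 drops to a single bond, and C9-C6 drops to a single bond. The formal positive charge on N2 and the formal negative charge on N4 are gone. The changed group sits directly on an atom whose bonds change, on both sides: on the alkene carbon C9 at the left, and on the ring carbon C9, bonded to N7 and C6, at the right.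

Two reaction energies within 1.0 kcal/mol of each other are too close to call; otherwise the more negative one is named as the lower; the four reaction energies are electronic energies, computed for the gas phase; both reaction energies are defined alike: the difference between the separate, relaxed molecules of the two sides, with the left-hand side subtracted; at neither level is a structure relaxed again: reactants and products stand as optimised at B3LYP-D3(BJ)/def2-SVP. At B3LYP-D3(BJ)/def2-SVP the methylsulfonyl member shows a reaction energy of -33.3 kcal/mol, the nitro member one of -29.1 kcal/mol: a difference of 4.2 kcal/mol, and the methylsulfonyl member lies lower. At B3LYP-D3(BJ)/def2-TZVP the reaction energy of the methylsulfonyl member is -23.8 kcal/mol and that of the nitro member -22.2 kcal/mol; the methylsulfonyl member's reaction energy is the lower of the two, by 1.6 kcal/mol. The difference, the nitro member's reaction energy less the methylsulfonyl member's, is what a formal exchange would cost or give: the nitro member's reaction forwards together with the methylsulfonyl member's backwards. As the level changes, the methylsulfonyl member's reaction energy shifts by +9.5 kcal/mol, the nitro member's by +6.9 kcal/mol; with its sign, the difference is +4.2 kcal/mol before and +1.6 kcal/mol after the change, 2.6 kcal/mol apart. From 758 reactions of this class 837 pairs were formed and counted: a reaction energy shifts by 6.8 kcal/mol in the median, a difference by 0.5 kcal/mol (sizes only); eight in ten differences change by 1.0 kcal/mol at most; a lower member is named at B3LYP-D3(BJ)/def2-SVP in 574 pairs; at B3LYP-D3(BJ)/def2-TZVP that member stays lower in 490, gives way in 1, and the call is too close in 83; this pair is one of the pairs counted for the class. On a further pair from this class, take the difference at B3LYP-D3(BJ)/def2-TZVP to be its value at B3LYP-D3(BJ)/def2-SVP: within 1.0 kcal/mol of that value eight times out of ten; in 490 of the 574 ranked pairs the lower member stays the same; one reaction energy alone shifts by 6.8 kcal/mol in the median, at least double the 0.5 kcal/mol of a difference; the counts compare one setting with the other and give no verdict on either level. Held against that rule, this pair's difference changes by 2.6 kcal/mol, outside the rule's 1.0 kcal/mol; the ranking is the same both times: the methylsulfonyl member lies lower at B3LYP-D3(BJ)/def2-SVP and at B3LYP-D3(BJ)/def2-TZVP.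

How often such an estimate holds was counted on some computed cases of the class; for further cases it may hold less often.

The reaction energies are better taken from ωB97M-V/def2-TZVP, which on the same geometries gives -32.5 kcal/mol for the methylsulfonyl member and -32.7 kcal/mol for the nitro member. By those values the two reaction energies are too close to rank.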